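For the step `C/[N:1]=[C:3](/C)[N:8](O)[CH:6]=O>>C[N:1]([CH:6]=O)/[C:3](C)=[N:8]\O`, which bonds change, what barrier does the calculation give it, and what margin belongs to a further step of its class?

The bond to be made is N1-C6 and the bond to be broken is C6-N8. In this step a carbon-nitrogen bond forms, a carbon-nitrogen bond breaks, a carbon-nitrogen single bond becomes a double bond and a carbon-nitrogen double bond becomes a single bond; the steps of its class, steps that start from one molecule, taken from a public data set and computed anew, all share this pattern of bonds between the same elements. Membership goes by the changing bonds and by which of them share an atom, not by what else the molecule bears; the largest member has 9 non-hydrogen atoms.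

The reactant is an open-chain amidine. C3 bears a methyl group, a double bond to N1 and a single bond to N8. N1 has two neighbours, C3 and a methyl group. N8 has three: C3, a hydroxyl group and the formyl group. The carbon of that formyl group is C6, which holds one hydrogen and a double bond to oxygen. N1 and N8 are both bonded to C3, and C6 stands on N8, so the formyl carbon has to exchange one nitrogen of the amidine for the other. At the saddle point the reacting atoms N1, C3, N8 and C6 form a ring of four atoms. C3-N8 rises to a double bond and N1-C3 drops to a single bond. In the product N1 bears the formyl group as its third substituent and is an amide nitrogen, while N8, with its hydroxyl group and the new double bond to C3, is the nitrogen of an oxime.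

Both barriers count from the minimum at the reactant end of the path, at B3LYP-D3(BJ)/def2-SVP, with geometries and harmonic frequencies of that level, as an ideal gas at 298.15 K and 1 atm; in this class one molecule passes through the saddle point. A Gibbs free energy of activation adds to the electronic barrier the changes in zero-point energy, thermal enthalpy and, times minus the temperature, entropy. In free energy the barrier of this step reads 61.9 kcal/mol, in electronic energy 63.2 kcal/mol: they differ by the correction, -1.3 kcal/mol. In the 76 steps counted for this class the median correction is -1.8 kcal/mol, four in five from -3.2 kcal/mol to -0.7 kcal/mol; this step's correction lies inside that range. An estimate for a further step of the class: its electronic barrier with 1.8 kcal/mol taken off, give or take 1.4 kcal/mol; at least four counted steps in five bear that out. For this step the median correction gives 61.4 kcal/mol, the computed barrier 61.9 kcal/mol: a gap of 0.5 kcal/mol, inside the margin.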